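Start with what the drawing shows. The reactant `OC1=[C:4]2C[N:6]2[CH2:9][NH:1]1` is a bicycle: a three-membered ring made of C4, a methylene carbon and N6, joined along the C4 to N6 edge to a ring of five atoms. In that second ring N6 carries the methylene C9, C9 is bonded to N1, N1 bears a hydrogen, and N1 sits on the carbon that holds the hydroxyl group. That hydroxyl-bearing carbon is drawn with a double bond to C4. The product `O/C([C:4]1=[N:6]C1)=[NH+:1]/[CH2-:9]` keeps the small ring and has an open chain in place of the other one. C9-N6 breaks. N6-C4 rises to a double bond, the hydroxyl-bearing carbon's bond to C4 drops to a single bond while its bond to N1 rises to a double bond, and C9-N1, though still drawn single, gains double-bond character, with a formal positive charge drawn on N1 and a formal negative charge on C9.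

What would one make of this from the structures alone? The forecaster reasoned that N6 would keep the electron pair of the breaking bond and push it toward C4. It reasoned that the double bond next to C4 would shift toward N1 in turn. The forecaster mistook the neutral reactant for a comfortable molecule, though its small ring and bridgehead double bond make it highly strained, and thought the product a costly one, with separated charges and no solvent around them. On this reasoning the barrier should be a costly one, lying above an already expensive product. The forecaster argued that the saddle point would have to look like the charge-separated product, so it expected a late transition state. Since only one bond breaks, the forecaster expected the electrons to follow that stretch continuously, so the path should run in a single stage.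

Now the path itself. Two conventions come first: barriers are counted from the minimum at the reactant end of the path; unless something else is named they are given in electronic energy, in the gas phase, at B3LYP-D3(BJ)/def2-SVP. Also, by bond order is meant the Wiberg bond order in the IAO basis, by charge the IAO charge.

The thing to watch in the molecule is the gap between the methylene C9 and the small-ring nitrogen N6. On the reactant side of the summit, 24% into the stretch of the path in which the bonds change, the electronic energy at B3LYP-D3(BJ)/def2-SVP in the gas phase stands at 21.4 kcal/mol above the minimum at the reactant end of the path; C9-N6 is 1.82 Å long (bond order 0.79).

The next question is how high the summit stands. At the top the calculation finds a barrier in electronic energy above the minimum at the reactant end of the path at B3LYP-D3(BJ)/def2-SVP in the gas phase that comes to 26.4 kcal/mol. A second energy on the same geometries yields a barrier in electronic energy above the minimum at the reactant end of the path at ωB97M-V/def2-TZVP//B3LYP-D3(BJ)/def2-SVP in the gas phase that comes to 33.7 kcal/mol. On the height, the blind forecast of 38.0 kcal/mol for the barrier in electronic energy above the minimum at the reactant end of the path at B3LYP-D3(BJ)/def2-SVP in the gas phase came out 11.6 kcal/mol too high.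

Where along the bond changes does that summit sit? The blind forecast that the transition state would be late does not hold: judged by how far the bond changes have come, the transition state is central.

What remains is the product end, where the same gap between C9 and N6 is again the thing to look at. There, 99% into the stretch of the path in which the bonds change, the electronic energy at B3LYP-D3(BJ)/def2-SVP in the gas phase stands at 15.6 kcal/mol above the minimum at the reactant end of the path; C9-N6 is 2.65 Å long (bond order 0.21).

As for the shape of the whole profile, the blind forecast that the path would run in one stage holds: the path has a single stage.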